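Look at the drawn structures on the board: `C(CN(C)CCN(C)C[C:4]#[CH:3])#C.C1CCCC([N:7]=[N+:6]=[N-:1])C1>>CN(C[c:4]1[cH:3][n:1][n:6][n:7]1C1CCCCC1)CCN(C)CC#C`. What can you read off before any calculation? In the substrate, C3 is the terminal alkyne carbon and C4 is the internal one, joined to a methylene group on the amine chain. In the cyclohexyl azide, N7 carries the ring, N6 is the central nitrogen and N1 is the terminal one. The new bonds are C3-N1 and C4-N7, and they close a ring containing the three nitrogens. The second alkyne arm appears unchanged in the product.

This is a cycloaddition of an azide to a terminal alkyne that gives the 1,5-triazole.

The forecaster was shown the drawings, the changing bonds, the method and the questions, but no number. What barrier would you write down from that? The forecaster judged that neither partner was strongly activated. It reasoned that bending the azide and the alkyne would make up the main cost. The barrier should be typical of unactivated azide additions, the forecaster concluded. It assumed that some weak binding between the partners would be lost as well.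

And the new bonds? The forecaster expected both to be long at the saddle point. The forecaster reasoned that C4-N7 joined two substituted centres. The cyclohexyl group on nitrogen and the aminomethyl chain on carbon should hold that bond back. The forecaster argued that C3-N1 joined two unhindered terminal atoms and could advance further.

Now let us turn to the calculation. The neural network potential OrbMol v2 gave both geometries and energies. The potential imitates ωB97M-V with def2-TZVPD. Energies and geometries both carry a correction from a small network taught on related steps at the potential's target DFT level. Numbers mean gas-phase electronic energy, counted from the complex of both partners.

How high is the climb? The computation finds a 23.1 kcal/mol barrier. The blind forecast of 22.0 kcal/mol for the barrier lies 1.1 kcal/mol under the calculated value. The barrier starts from a single arrangement and conformer of the partners, and a lower one is not ruled out.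

And the energy of the whole step? Here you have an energy of reaction of -69.5 kcal/mol between the minima at either end. For the two new bonds, note C3-N1 of length 1.36 Å at the end of the path and C4-N7 at 1.35 Å at the end of the path.

Next we look at the saddle point itself. GFN2-xTB provided both the charges and the Wiberg bond orders. What do the two new bonds show there? You find C3-N1 with a bond order of 0.31 in the transition state and C4-N7 with a bond order of 0.24. Among the bonds of the two partners, you find C3-C4 with a bond order of 2.56, N7-N6 with a bond order of 1.48 and N6-N1 with a bond order of 2.03.

What about the distances? The computed structure shows C3-N1 measuring 2.07 Å in the transition structure. The forecast of 2.13 Å for C3-N1 is 0.06 Å longer than the calculated value. The other new bond appears as C4-N7 at 2.19 Å in the transition state. The guess of 2.24 Å for C4-N7 is 0.05 Å longer than the calculated value.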